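`CC[C:3]#[N+:5][N-:6]c1ccccc1.C[C:9]#[CH:4]>>CC[c:3]1[n:5][n:6](-c2ccccc2)[cH:4][c:9]1C`

`CC[C:3]#[N+:5][N-:6]c1ccccc1.CO[C:9]#[CH:4]>>CC[c:3]1[n:5][n:6](-c2ccccc2)[cH:4][c:9]1OC`

The two reactions drawn here belong to one class: read from left to right, each is a 1,3-dipolar cycloaddition of a nitrile imine to an alkyne.

Both the methyl member and the methoxy member start from the same nitrile imine, `CC[C:3]#[N+:5][N-:6]c1ccccc1`. Its three-atom unit runs C3, N5, N6: C3 carries an ethyl group and is triple-bonded to N5, N5 bears the formal positive charge, and N6 bears the formal negative charge and a phenyl group. The partner in each reaction is a terminal alkyne with the triple bond C9-C4 and a hydrogen on C4: `[CH:4]#[C:9]C` in the methyl member, `[CH:4]#[C:9]OC` in the methoxy member. The same two bonds form in both reactions: C3-C9 and N6-C4. Each new bond joins one end of the three-atom unit to one end of the alkyne. No bond is drawn as breaking: C3-N5 and C9-C4, triple bonds in the reactants, remain as ring bonds in the product. The one group that is changed sits on C9: a methyl group in the methyl member, and a methoxy group, attached through its oxygen, in the methoxy member. C9 is itself a reacting atom, the one that gains the new bond to C3. The methyl member gives the pyrazole `CC[c:3]1[n:5][n:6](-c2ccccc2)[cH:4][c:9]1C`, the methoxy member the pyrazole `CC[c:3]1[n:5][n:6](-c2ccccc2)[cH:4][c:9]1OC`, each a five-membered ring with two adjacent nitrogen atoms. The ring reads C3, N5, N6, C4, C9, and every substituent stays on the atom that carried it in the reactants.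

Each structure is optimised at B3LYP-D3(BJ)/def2-SVP, and the harmonic frequencies are computed on it at the same level; every barrier below is computed at B3LYP-D3(BJ)/def2-SVP in the gas phase; for either member a barrier is the height above the separated molecules; which barrier is the lower is said only for gaps over 1.0 kcal/mol; 298.15 K and 1 atm, ideal gas, are the conditions of the free energies; at the saddle point the two molecules move as one: of two molecules' translation and rotation only one molecule's is left, and the free energy counts that loss where the electronic energy does not. In electronic energy the barrier is 6.2 kcal/mol for the methyl member and 3.6 kcal/mol for the methoxy member: the two lie 2.6 kcal/mol apart, and the methoxy member has the lower barrier. The methyl member comes to a barrier of 18.3 kcal/mol in free energy, the methoxy member to one of 15.4 kcal/mol, a gap of 2.9 kcal/mol with the methoxy member as the lower. Going from electronic energy to free energy, the barrier of the methyl member moves by +12.1 kcal/mol, that of the methoxy member by +11.8 kcal/mol; the gap between the two, counted as the methoxy member's barrier less the methyl member's, changes from -2.6 kcal/mol to -2.9 kcal/mol, by 0.3 kcal/mol. Taking the counted pairs of the class together, 59 pairs of 82 reactions, the sizes of the moves have these medians: 12.1 kcal/mol for a barrier, 0.5 kcal/mol for a gap; for eight of ten gaps the move is 0.8 kcal/mol or less; 28 of the pairs have a gap that is called in electronic energy: in free energy the order is kept in 20 of these, turned round in none and too close to call in 8; this pair is one of those counted. If a further pair of this class is in question, take the gap in electronic energy as the estimate of the gap in free energy, usually to within 0.8 kcal/mol; the barriers themselves move at least twice as far: 12.1 kcal/mol in the median against 0.5 kcal/mol; the 0.8 kcal/mol comes from the spread of the gaps' moves and says nothing of the error of the harmonic treatment. This pair's own move of the gap, 0.3 kcal/mol, lies within the 0.8 kcal/mol that covers eight cases of ten; the methoxy member has the lower barrier in electronic energy and in free energy alike: the order holds.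

How often such an estimate holds was counted on some computed cases of the class; for further cases it may hold less often.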